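Start with what you can read straight off the structures, and look at the groups on the reacting atoms: `C[n:2]1[n:7][n:3][c:6](-c2cccc(F)c2)[n:4]1>>C[N-:2][N+:4]#[C:6]c1cccc(F)c1.[N:7]#[N:3]`. As drawn, from left to right, this step is a loss of dinitrogen from a 2-substituted tetrazole to a nitrile imine. What sits where? You find a methyl group on N2 and, on C6, a phenyl group that carries fluorine meta to its link with C6. N3, N4 and N7 carry no substituent at all. What does the reactant look like? It is a neutral five-membered ring of four nitrogens and one carbon. Follow the labels and the ring runs N2, N7, N3, C6, N4 and back to N2. Which bonds change? Two bonds break: C6-N3 and N2-N7. What comes away? N7 and N3 depart as dinitrogen, `[N:7]#[N:3]`, with N7-N3 drawn as a triple bond. And what remains? You are left with the open chain `C[N-:2][N+:4]#[C:6]c1cccc(F)c1`. In that chain, N2 bears a formal negative charge, N4 bears a formal positive charge, and C6-N4 is drawn as a triple bond. A solvent model enters by single points alone, on the geometries optimised in the gas phase; the zero of every barrier is the reactant at its lowest located minimum; every barrier here is an electronic energy at B3LYP-D3(BJ)/def2-SVP. For this step a barrier of 44.4 kcal/mol in the gas phase stands beside one of 47.7 kcal/mol in a conductor-like polarizable continuum model of acetonitrile: the change of medium shifts the barrier by +3.3 kcal/mol. Looking at all 274 counted steps of this class, the shifts centre on a median of +3.0 kcal/mol, with eight of ten inside +1.0 kcal/mol to +3.6 kcal/mol; this step, itself counted, lies within that span. Where a further step of this class comes in, the barrier in the gas phase plus 3.0 kcal/mol serves as the estimate of the one in the conductor-like model of acetonitrile, in most cases within 2.0 kcal/mol, the farthest that the span runs from its median; no error of a continuum model is in that margin, only the spread of the shift; the margin of this class is larger than half of its median shift (2.0 kcal/mol against 3.0 kcal/mol): in eight of ten counted steps the barrier shifts the same way, by +1.0 kcal/mol at one end and +3.6 kcal/mol at the other. With this step's own numbers the rule reads 44.4 kcal/mol plus 3.0 kcal/mol, or 47.4 kcal/mol; computed in the conductor-like model of acetonitrile, the barrier is 47.7 kcal/mol, a distance of 0.3 kcal/mol, inside the margin; had nothing been added, 3.3 kcal/mol would lie between the two.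

How often such an estimate holds was counted on some computed cases of the class; for further cases it may hold less often.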